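The starting material `C[C:1]1([OH:6])C(O)[C:3](=[O:9])O[CH2:7]1` is a five-membered lactone. C1 carries a methyl group and the hydroxyl group O6-H6, and its ring neighbours are the methylene carbon C7 on one side and a carbon with a second hydroxyl group on the other. C7 is also joined to the ring oxygen. C3 is the lactone carbonyl carbon, with O9 as the carbonyl oxygen and the same ring oxygen as a neighbour.

The product `C[C:1](C(O)[C:3]1([OH:9])O[CH2:7]1)=[O:6]` is an open chain that ends in a three-membered ring made of C3, C7 and the former lactone oxygen. To get there, C1-C7 breaks and C7-C3 forms, so the methylene group moves from one carbon to the other while it stays on its oxygen. The proton is handed over in the same step: O6-H6 breaks and O9-H6 forms. C1-O6 rises to a double bond, which leaves a methyl ketone, and C3-O9 drops to a single bond, which leaves a hydroxyl group on the small ring. At the saddle point the reacting atoms form a ring of six atoms.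

Two carbon-carbon bonds and two oxygen-hydrogen bonds change in a single step. How high is the barrier for that, how much does the product cost against the lactone, and how far does either number depend on the level that is asked?

A word on conventions comes ahead of the energies: unless something else is named, an energy here is an electronic energy at B3LYP-D3(BJ)/def2-SVP in the gas phase, and a barrier is counted from the minimum at the reactant end of the path. The geometry's own level yields a barrier in electronic energy above the minimum at the reactant end of the path at B3LYP-D3(BJ)/def2-SVP in the gas phase that comes to 75.0 kcal/mol. For the product the same level gives a reaction energy in electronic energy between the minima at the two ends of the path at B3LYP-D3(BJ)/def2-SVP in the gas phase that comes to 33.2 kcal/mol.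

Now the single points, one level at a time. The next level returns a barrier in electronic energy above the minimum at the reactant end of the path at M06-2X/def2-TZVP//B3LYP-D3(BJ)/def2-SVP in the gas phase that comes to 76.6 kcal/mol. As a shift, going from B3LYP-D3(BJ)/def2-SVP to M06-2X/def2-TZVP//B3LYP-D3(BJ)/def2-SVP, in electronic energy in the gas phase, raises the barrier, counted from the minimum at the reactant end of the path, by 1.7 kcal/mol. Its value for the product is a reaction energy in electronic energy between the minima at the two ends of the path at M06-2X/def2-TZVP//B3LYP-D3(BJ)/def2-SVP in the gas phase that comes to 31.2 kcal/mol.

The remaining level shows a barrier in electronic energy above the minimum at the reactant end of the path at ωB97M-V/def2-TZVP//B3LYP-D3(BJ)/def2-SVP in the gas phase that comes to 78.2 kcal/mol. Here going from B3LYP-D3(BJ)/def2-SVP to ωB97M-V/def2-TZVP//B3LYP-D3(BJ)/def2-SVP, in electronic energy in the gas phase, raises the barrier, counted from the minimum at the reactant end of the path, by 3.3 kcal/mol. For the product it finds a reaction energy in electronic energy between the minima at the two ends of the path at ωB97M-V/def2-TZVP//B3LYP-D3(BJ)/def2-SVP in the gas phase that comes to 32.9 kcal/mol.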